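Notes to self, reading the groups at the reacting atoms off the drawn step: `C[Si](C)(C)C[C@H:4]([CH:8]=[CH2:5])[O:2][C:7]#[N:3]>>C[Si](C)(C)C/[CH:4]=[CH:8]\[CH2:5][N:3]=[C:7]=[O:2]`. The step drawn here, read from left to right, is a [3,3]-sigmatropic rearrangement of an allylic cyanate or thiocyanate to an isocyanate or isothiocyanate.

The reactant is the allylic cyanate. C4 is its stereocentre and carries four things: a hydrogen, a trimethylsilylmethyl group, O2 and C8. The silicon stands one methylene out from C4, on none of the reacting atoms; careful with that when redrawing. C8 bears one hydrogen and is double-bonded to C5, the terminal methylene end of the vinyl group, which has nothing on it but its two hydrogens. O2 links C4 to C7. C7 is the carbon of the cyano group, triply bonded to N3, and N3 is terminal, with no other substituent. Trace the chain C5, C8, C4, O2, C7, N3: its two ends are the atoms that have to meet.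

Six bonds change along that chain. N3-C5 forms, and O2-C4 breaks. C7-O2 rises to a double bond, while N3-C7 drops to a double bond. C4-C8 rises to a double bond, while C8-C5 drops to a single bond. At the saddle point the reacting atoms form a ring of six atoms.

In the product the new carbon-nitrogen bond puts the isocyanate group on C5, now a methylene bonded to C8 and N3. C7 bears double bonds to both N3 and O2. C4 bears its hydrogen and the trimethylsilylmethyl group and no oxygen, and as an alkene carbon it is a stereocentre no longer. The new alkene is drawn with the trimethylsilylmethyl group and C5 cis across C4-C8.

Counted from the reactant at its lowest located minimum: electronic energies, gas phase, geometries from B3LYP-D3(BJ)/def2-SVP throughout. The barrier of this step: 18.5 kcal/mol at M06-2X/def2-TZVP; 16.8 kcal/mol at ωB97M-V/def2-TZVP; the move, -1.7 kcal/mol. Of its class 165 steps are computed alike: for them that move has a median of -2.2 kcal/mol, and eight of ten lie between -2.8 kcal/mol and -1.1 kcal/mol: this step lies inside that span. Add the class's median to a barrier at M06-2X/def2-TZVP: in eight of ten or more of these steps the sum lay within 1.1 kcal/mol of the barrier at ωB97M-V/def2-TZVP; on a next step of the class allow for as much. For this step too the sum came within the allowance: 16.3 kcal/mol, 0.5 kcal/mol from its barrier at ωB97M-V/def2-TZVP; taken as it is, the barrier at M06-2X/def2-TZVP misses that at ωB97M-V/def2-TZVP by 1.7 kcal/mol; this step is itself among the 165 steps counted.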